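Bonds to account for in `C[CH:8](O)[CH:2](N)[NH:9][CH3:5]>>N[CH-:2][NH+:9]=[CH2:5].C[CH2:8]O`: C8-H5 has to be made, C2-C8 and C5-H5 have to be broken. Its class: steps of two public data sets, computed anew, in which bonds between the same elements form, break and change their order in the same pattern.

The reactant, `C[CH:8](O)[CH:2](N)[NH:9][CH3:5]`, is one neutral open-chain molecule with no ring in it. C8 carries a methyl group, a hydroxyl group and one hydrogen, and it is bonded to C2. C2 carries an amino group, one hydrogen and N9, which puts two nitrogens on that carbon. N9 is a secondary amine nitrogen: it has one hydrogen and is bonded to C2 and to C5. C5 is the methyl carbon on that nitrogen, and H5 is one of its three hydrogens.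

Note to self: H5 changes carbons. It starts on C5 and ends on C8, and in the reactant those two carbons are connected through the chain C5, N9, C2, C8. Breaking C2-C8 cuts that chain, and one molecule becomes two.

The neutral fragment, `C[CH2:8]O`, is ethanol: C8 keeps its methyl group, its hydroxyl group and its own hydrogen, and it holds the former H5 in the place where C2 was. The other fragment, `[CH2:5]=[NH+:9][CH-:2]N`, is new in three things as drawn: a double bond from N9 to C5, which is now a methylene end, a formal plus charge on N9, and a formal minus charge on C2. C2 keeps its amino group and its hydrogen, and N9 keeps its hydrogen. C2-N9 is drawn single on both sides. The formal charges sit on bonded neighbours, and the fragment as a whole is neutral.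

Gas phase, electronic energies, barriers from the minimum at the reactant end of the path; the geometries come from B3LYP-D3(BJ)/def2-SVP. 0.0 kcal/mol: by so much this step's barrier moves from M06-2X/def2-TZVP, 77.4 kcal/mol, to ωB97M-V/def2-TZVP, 77.4 kcal/mol. Its class, 79 steps computed alike, has a median of +0.4 kcal/mol for that change, with eight of ten from -0.1 kcal/mol to +0.8 kcal/mol: this step lies inside that span. A small median move, +0.4 kcal/mol: what counts on a next step of this class computed alike is the allowance, 0.5 kcal/mol around the barrier at M06-2X/def2-TZVP with the median added: it held in eight of ten or more of these steps. For this step too the sum came within the allowance: 77.8 kcal/mol, 0.4 kcal/mol from its barrier at ωB97M-V/def2-TZVP; with nothing added the two barriers lie 0.0 kcal/mol apart; this step is one of the 79 steps counted.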